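`[CH2:9]=[CH:5][CH:7]=[CH2:4].C[N:3]=[O:2]`

Reading off the drawing: the one substituent on or next to any reacting atom is a methyl group, and it sits on N3 of nitrosomethane, `C[N:3]=[O:2]`. The diene, butadiene, `[CH2:9]=[CH:5][CH:7]=[CH2:4]`, carries no substituent at all. Its four carbons form a bare chain: C9 and C4 are the methylene ends, with two hydrogens each, and C5 and C7 are the inner carbons, with one hydrogen each. So every carbon in the reacting chain carries hydrogens and nothing else. In nitrosomethane, N3 and O2 are joined by a double bond, and O2 is terminal, with nothing else on it.

The whole reaction, to keep in front of me: `[CH2:9]=[CH:5][CH:7]=[CH2:4].C[N:3]=[O:2]>>C[N:3]1[CH2:9][CH:5]=[CH:7][CH2:4][O:2]1`.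

The two ends of the diene bond to the two ends of the nitrogen-oxygen unit. C9-N3 forms, joining one methylene end to the nitrogen. C4-O2 forms, joining the other methylene end to the oxygen. Two bonds form and none breaks as drawn; everything else is a shift in bond order. C5-C7 rises to a double bond. C9-C5 drops to a single bond, C7-C4 drops to a single bond, and N3-O2 drops to a single bond. At the transition state the reacting atoms form a ring of six atoms, and the approach is endo.

The product is `C[N:3]1[CH2:9][CH:5]=[CH:7][CH2:4][O:2]1`. Its ring has six members, running N3, C9, C5, C7, C4, O2. The methyl group stays on N3, which now also carries C9 and O2. O2 sits in the ring between N3 and C4. C9 and C4 are now ring methylene groups, and the inner carbons C5 and C7 hold the ring's one double bond, each still with its one hydrogen.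

A card of this reaction's class is counted over 34 reactions that we have computed ourselves, each with a path that joins its two ends; each is, as drawn, a hetero-Diels-Alder reaction of a diene with a heterodienophile; all of them are computed here along the path that takes the endo approach, form pairings other than those of a cyclopentadiene, a furan, butadiene, a 1-substituted open-chain diene or a 2-substituted open-chain diene with an aliphatic aldehyde, and have 7 to 9 non-hydrogen atoms in all. A barrier counts from the separated molecules; all energies are electronic, at ωB97M-V/def2-TZVP//B3LYP-D3(BJ)/def2-SVP in the gas phase. On the card the middle eight tenths of the barriers run from 11.8 kcal/mol to 19.4 kcal/mol, around a median of 13.6 kcal/mol. The card's test on itself: each member is left out in turn and given the median of the others; the mean absolute error is 2.8 kcal/mol, and 59% of the estimates lie within two kcal/mol. This reaction's own estimate, made without it, is 13.5 kcal/mol. The barrier from the calculation itself is 13.8 kcal/mol. This barrier lies inside the span in which eight of ten of the card's barriers lie. The estimate came out 0.3 kcal/mol too low, a miss smaller than the card's mean error of 2.8 kcal/mol. At the saddle point, for C9-N3 the card's middle eight tenths run from 1.66 Å to 1.97 Å, the card's estimate is 1.93 Å, the calculated length 1.94 Å; for C4-O2 the card's middle eight tenths run from 2.06 Å to 2.64 Å, the card's estimate is 2.56 Å, the calculated length 2.60 Å. As judged by how far its bonds have changed, the saddle point is early.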